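The ring of atoms in which the bonds change has to be read from the structures: `C/[N:3]=[N+:7](\C)[N-:5]C(=O)C(F)(F)F.CO[C:6]#[C:8]C>>CO[C:6]1=[C:8](C)[N:3](C)[N:7](C)[N:5]1C(=O)C(F)(F)F`. At the saddle point the reacting atoms N3, N7, N5, C6 and C8 form a ring of five atoms. The step drawn here, read from left to right, is a 1,3-dipolar cycloaddition of an azimine to an alkyne.

What can be read off the drawing? N3 carries a methyl group. N7 carries a methyl group and the formal positive charge, and N5 carries the negative charge and the trifluoroacetyl group. C6 carries the methoxy group and C8 a methyl group. Two bonds form, N3-C8 and N5-C6. N3-N7, drawn double on the left, drops to a single bond. C8-C6 is drawn triple on the left and double on the right.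

The drawing stops there. How high is the barrier to this ring, and how far does that number differ from level to level? The saddle point and the minima on both sides were optimised at B3LYP-D3(BJ)/def2-SVP, and each further level is a single point on those geometries.

Barriers are counted from the separated molecules; unless something else is named they are given in electronic energy, in the gas phase, at B3LYP-D3(BJ)/def2-SVP. The step has a 4.9 kcal/mol barrier in electronic energy above the separated molecules at B3LYP-D3(BJ)/def2-SVP in the gas phase. What does a second functional give on the same basis set? On those geometries the step has a 5.2 kcal/mol barrier in electronic energy above the separated molecules at PBE0-D3(BJ)/def2-SVP//B3LYP-D3(BJ)/def2-SVP in the gas phase. And a second basis set with that functional? Here the step has an 11.0 kcal/mol barrier in electronic energy above the separated molecules at PBE0-D3(BJ)/def2-TZVP//B3LYP-D3(BJ)/def2-SVP in the gas phase. One more functional remains to be asked, with a basis set of its own. The step now has an 8.4 kcal/mol barrier in electronic energy above the separated molecules at M06-2X/6-31G(d)//B3LYP-D3(BJ)/def2-SVP in the gas phase.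

What of the other end of the path, the product against the separated molecules? The calculation has a reaction energy in electronic energy between the separate, relaxed molecules of the two sides at B3LYP-D3(BJ)/def2-SVP in the gas phase that comes to -70.6 kcal/mol. The first single point brings a reaction energy in electronic energy between the separate, relaxed molecules of the two sides at PBE0-D3(BJ)/def2-SVP//B3LYP-D3(BJ)/def2-SVP in the gas phase that comes to -78.2 kcal/mol. The second brings a reaction energy in electronic energy between the separate, relaxed molecules of the two sides at PBE0-D3(BJ)/def2-TZVP//B3LYP-D3(BJ)/def2-SVP in the gas phase that comes to -68.1 kcal/mol. The third brings a reaction energy in electronic energy between the separate, relaxed molecules of the two sides at M06-2X/6-31G(d)//B3LYP-D3(BJ)/def2-SVP in the gas phase that comes to -74.4 kcal/mol.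

How far does each barrier stand from the one on which the geometries rest? Take the levels in the same order. To begin with, going from B3LYP-D3(BJ)/def2-SVP to PBE0-D3(BJ)/def2-SVP//B3LYP-D3(BJ)/def2-SVP, in electronic energy in the gas phase, moves the barrier, counted from the separated molecules, by 0.3 kcal/mol, which counts as about the same. Then, with the second basis set, going from B3LYP-D3(BJ)/def2-SVP to PBE0-D3(BJ)/def2-TZVP//B3LYP-D3(BJ)/def2-SVP, in electronic energy in the gas phase, raises the barrier, counted from the separated molecules, by 6.2 kcal/mol. Last, going from B3LYP-D3(BJ)/def2-SVP to M06-2X/6-31G(d)//B3LYP-D3(BJ)/def2-SVP, in electronic energy in the gas phase, raises the barrier, counted from the separated molecules, by 3.6 kcal/mol.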